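How high is the barrier of the step `C[C:6]#[CH:4].FC(F)O[BH:5]OC(F)F>>C/[CH:6]=[CH:4]/[B:5](OC(F)F)OC(F)F`, when one and the same saddle point can be quoted as several different numbers?

Two bonds have to be made, C4-B5 and C6-H5, and one has to be broken, B5-H5. C4-C6 is drawn triple on the left and double on the right. On the left, C4 is the terminal carbon with a hydrogen of its own, C6 carries the methyl group, and B5 carries two difluoromethoxy groups through their oxygen atoms, beside H5. On the right, B5 is bonded to C4 and the former H5 is bonded to C6. As drawn, from left to right, this step is a hydroboration of an alkyne by a free monomeric borane, boron and hydrogen adding to one side over four centres.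

Three things are open here. How high does the saddle point stand above the two separated molecules? How does that height change from one kind of energy to the next, from the bare electronic energy through zero-point energy and enthalpy to free energy, and with the treatment of low modes and the standard state? And where does the step lead once the saddle point is passed?

Now to the energies: what follows is electronic energy at ωB97M-V/def2-TZVP on geometries from B3LYP-D3(BJ)/def2-SVP in the gas phase, with each barrier counted from the separated molecules, wherever nothing else is named. The calculation gives a barrier that comes to 17.3 kcal/mol above the separated molecules, in electronic energy at ωB97M-V/def2-TZVP//B3LYP-D3(BJ)/def2-SVP in the gas phase.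

Zero-point energy is the energy that the vibrations of a molecule retain even at absolute zero. Once this term is included, the step has a barrier that comes to 17.9 kcal/mol above the separated molecules, in electronic energy with zero-point energy at ωB97M-V/def2-TZVP//B3LYP-D3(BJ)/def2-SVP in the gas phase. Enthalpy is the next kind of energy, and for it the computed step shows a barrier that comes to 17.2 kcal/mol above the separated molecules, in enthalpy at ωB97M-V/def2-TZVP//B3LYP-D3(BJ)/def2-SVP in the gas phase.

In the harmonic form, the saddle point comes out with a barrier that comes to 29.9 kcal/mol above the separated molecules, in free energy (harmonic, 1 atm) at ωB97M-V/def2-TZVP//B3LYP-D3(BJ)/def2-SVP in the gas phase. With the low modes after Grimme, the same saddle point has a barrier that comes to 30.2 kcal/mol above the separated molecules, in free energy (low modes after Grimme, 1 atm) at ωB97M-V/def2-TZVP//B3LYP-D3(BJ)/def2-SVP in the gas phase.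

The standard state is the last item. On the other standard state, the harmonic form yields a barrier that comes to 28.1 kcal/mol above the separated molecules, in free energy (harmonic, 1 M) at ωB97M-V/def2-TZVP//B3LYP-D3(BJ)/def2-SVP in the gas phase. The form with the low modes after Grimme then has a barrier that comes to 28.3 kcal/mol above the separated molecules, in free energy (low modes after Grimme, 1 M) at ωB97M-V/def2-TZVP//B3LYP-D3(BJ)/def2-SVP in the gas phase.

Beyond the saddle point lies the product, with boron on the terminal carbon. The step has a reaction energy of -41.6 kcal/mol between the minima at the two ends of the path, in electronic energy at ωB97M-V/def2-TZVP//B3LYP-D3(BJ)/def2-SVP in the gas phase. The path also has a reaction energy of -44.9 kcal/mol between the minima at the two ends of the path, in electronic energy at B3LYP-D3(BJ)/def2-SVP in the gas phase.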